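Bonds to make and break in `C/[CH:1]=[CH:6]/[CH2:3][B-:5](F)(F)[N+:9](C1OCCO1)=[CH2:4]>>C[C@@H:1]([CH2:4][N:9](C1OCCO1)[B:5](F)F)[CH:6]=[CH2:3]`: C1-C4 forms and C3-B5 breaks. The step drawn here, read from left to right, is a transfer of the allyl group from boron to the imine carbon within the adduct of an allylborane with an imine, over a ring of six, giving an aminoborane.

Left side, a single molecule, `[CH2:4]=[N+:9](C1OCCO1)[B-:5](F)(F)[CH2:3]/[CH:6]=[CH:1]/C`. Boron and nitrogen are directly joined here, with a formal plus charge on N9 and a formal minus charge on B5, and the molecule as a whole is neutral. N9 carries the imine double bond to C4, whose carbon is a bare methylene. N9 also bears a five-membered ring with two oxygens, attached through the ring carbon that lies between those oxygens. B5 carries two fluorines and the allyl chain. That chain starts at C3, a methylene held by boron, runs on to C6, and ends at C1, and the C1-C6 double bond is drawn trans. C1 bears a methyl group, and that methyl-bearing end is the carbon that meets C4.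

Right side, again a single molecule, `[CH2:3]=[CH:6][C@@H:1](C)[CH2:4][N:9]([B:5](F)F)C1OCCO1`, the aminoborane. With C1-C4 in place, C1 is a stereocentre as drawn. C1-C6 drops to a single bond, and C6-C3 rises to a double bond, which makes C3 the methylene end of a terminal alkene. N9-C4 drops to a single bond. The formal charges on N9 and B5 are gone from the drawing.

In this class one molecule becomes another; both reaction energies are differences between the reactant and the product, each at its lowest located minimum, product side less reactant side; a single level serves throughout, B3LYP-D3(BJ)/def2-SVP in the gas phase, for geometries and harmonic frequencies too. This step's reaction energy is -25.2 kcal/mol in electronic energy and -23.5 kcal/mol with zero-point energy: a correction of +1.7 kcal/mol. Zero-point energy is what vibrations hold even at absolute zero; the number of molecules stays the same, so no free motion is traded for vibration: the correction comes from vibrations that have grown stiffer or softer. Leaving the class aside and counting all 14,077 computed steps in which one molecule becomes another, none larger than 26 non-hydrogen atoms, the corrections centre on a median of 0.0 kcal/mol, with four in five between -0.9 kcal/mol and +1.8 kcal/mol; a step of an unknown class can go by its electronic reaction energy alone, give or take 1.8 kcal/mol. Counting this class alone, 42 steps give a median correction of +1.8 kcal/mol, four in five between +1.4 kcal/mol and +2.2 kcal/mol; this step's own correction lies inside that range. For a further step of the class: add 1.8 kcal/mol to its electronic reaction energy to obtain the one with zero-point energy; margin 0.4 kcal/mol, that range's farthest reach from its median; the two margins come from how far the corrections scatter; the error of the level itself is in neither. Here the rule by the count of molecules leaves -25.2 kcal/mol as it stands, and the calculation gives -23.5 kcal/mol: a gap of 1.7 kcal/mol, inside that rule's margin of 1.8 kcal/mol. The class's rule yields -25.2 kcal/mol plus 1.8 kcal/mol, that is -23.4 kcal/mol, and leaves 0.1 kcal/mol to the computed -23.5 kcal/mol: inside the class's margin of 0.4 kcal/mol; of the two the class's rule lands nearer.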